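Six atoms carry every change in `F[C@H:2]([O:4][CH:1]=[CH2:7])[CH:5]=[CH2:6]`: C7, C1, O4, C2, C5 and C6. Read along the chain, C7 is doubly bonded to C1, C1 is singly bonded to O4, O4 to C2, C2 to C5, and C5 is doubly bonded to C6. The fluorine stands on C2 and takes no part in the bond changes. At the saddle point these reacting atoms form a ring of six, in the chair shape.

What has to happen to reach `F/[CH:2]=[CH:5]\[CH2:6][CH2:7][CH:1]=[O:4]`? The two methylene ends meet, and C7-C6 forms. The link O4-C2 breaks. C1-O4 rises to a double bond, which gives the aldehyde, and C2-C5 rises to a double bond, which gives the fluoroalkene. C7-C1 drops to a single bond, and C5-C6 drops to a single bond as well.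

How high is the barrier of this step, and how does the number depend on the level at which it is evaluated? A convention comes ahead of any energy: energies are given in electronic energy at B3LYP-D3(BJ)/def2-SVP in the gas phase, unless something else is named, and a barrier is counted from the reactant at its lowest located minimum. The saddle point and the minima on both sides were optimised at that level, and every other level is a single point on those structures.

What does the geometry's own level give? The climb amounts to a barrier in electronic energy above the reactant at its lowest located minimum at B3LYP-D3(BJ)/def2-SVP in the gas phase that comes to 29.8 kcal/mol. The product side is reached with a reaction energy in electronic energy between the separate, relaxed molecules of the two sides at B3LYP-D3(BJ)/def2-SVP in the gas phase that comes to -14.3 kcal/mol.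

What comes of the same functional name with the other basis set? The result is a barrier in electronic energy above the reactant at its lowest located minimum at B3LYP/6-31G(d)//B3LYP-D3(BJ)/def2-SVP in the gas phase that comes to 30.9 kcal/mol. Set against the starting level, going from B3LYP-D3(BJ)/def2-SVP to B3LYP/6-31G(d)//B3LYP-D3(BJ)/def2-SVP, in electronic energy in the gas phase, raises the barrier, counted from the reactant at its lowest located minimum, by 1.1 kcal/mol. For the whole step the calculation finds a reaction energy in electronic energy between the separate, relaxed molecules of the two sides at B3LYP/6-31G(d)//B3LYP-D3(BJ)/def2-SVP in the gas phase that comes to -14.1 kcal/mol.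

Which numbers belong to the next level? Here the single points yield a barrier in electronic energy above the reactant at its lowest located minimum at PBE0-D3(BJ)/def2-TZVP//B3LYP-D3(BJ)/def2-SVP in the gas phase that comes to 31.0 kcal/mol. As for the shift, going from B3LYP-D3(BJ)/def2-SVP to PBE0-D3(BJ)/def2-TZVP//B3LYP-D3(BJ)/def2-SVP, in electronic energy in the gas phase, raises the barrier, counted from the reactant at its lowest located minimum, by 1.2 kcal/mol. With it goes a reaction energy in electronic energy between the separate, relaxed molecules of the two sides at PBE0-D3(BJ)/def2-TZVP//B3LYP-D3(BJ)/def2-SVP in the gas phase that comes to -15.0 kcal/mol.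

And the remaining level? The step has a reaction energy in electronic energy between the separate, relaxed molecules of the two sides at ωB97X-D/6-311+G(d,p)//B3LYP-D3(BJ)/def2-SVP in the gas phase that comes to -16.5 kcal/mol. Its saddle point stands at a barrier in electronic energy above the reactant at its lowest located minimum at ωB97X-D/6-311+G(d,p)//B3LYP-D3(BJ)/def2-SVP in the gas phase that comes to 34.7 kcal/mol. Against the geometry's own level, going from B3LYP-D3(BJ)/def2-SVP to ωB97X-D/6-311+G(d,p)//B3LYP-D3(BJ)/def2-SVP, in electronic energy in the gas phase, raises the barrier, counted from the reactant at its lowest located minimum, by 4.9 kcal/mol.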